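What changes, bond by bond, in `COC(OC)[C:9]#[N+:5][CH-:4][C:3](C)=[CH2:2]>>COC(OC)[C:9]1=[N:5][CH:4]=[C:3](C)[CH2:2]1`?

Start with the bonds. C9-C2 is the new bond to be made, C3-C2 drops to a single bond, and C4-C3 rises to a double bond. The step drawn here, read from left to right, is a 1,5-electrocyclisation of a C-vinyl nitrile ylide.

Look at the reactant as an open chain of five atoms: C9, N5, C4, C3 and C2. C9 bears a dimethoxymethyl group, a carbon with two methoxy groups and one hydrogen, and a triple bond runs from C9 to N5. N5 carries the formal positive charge. C4 bears one hydrogen and the formal negative charge. C3 bears a methyl group and is drawn double to C2, a methylene end with two hydrogens. The two ends of the chain, C9 and C2, are the atoms that join. The product is a neutral five-membered ring of these same atoms, in which C9 bears a double bond to N5 as well as the dimethoxymethyl group, and C2 is a ring methylene.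

The class here is one where one molecule passes through the saddle point; the barriers stand above the reactant at its lowest located minimum, and B3LYP-D3(BJ)/def2-SVP, gas phase, supplied energies, geometries and harmonic frequencies. At absolute zero the vibrations still hold energy, the zero-point energy; its change up to the saddle point corrects the electronic barrier. In electronic energy the barrier is 12.0 kcal/mol, with zero-point energy 11.6 kcal/mol: this step's correction comes to -0.4 kcal/mol. 145 steps of the class are counted: their median correction is -0.4 kcal/mol, and four of five run from -0.6 kcal/mol to -0.2 kcal/mol; this step's correction lies inside that range. Taking 0.4 kcal/mol off the electronic barrier of each of these steps gave the one with zero-point energy to within 0.2 kcal/mol in at least four cases in five: the margin to keep. Checked on this step itself: 11.6 kcal/mol from the rule, 11.6 kcal/mol from the calculation, a distance of 0.0 kcal/mol, inside the margin.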